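`Br[C:4]([CH:1]=[CH2:3])=[CH2:8].NC(=O)[CH:9]=[CH2:2]`

The ring in which the bonds change is that of the six reacting atoms at the saddle point, C3, C1, C4, C8, C9 and C2, and the reaction is drawn as `Br[C:4]([CH:1]=[CH2:3])=[CH2:8].NC(=O)[CH:9]=[CH2:2]>>NC(=O)[C@H:9]1[CH2:8][C:4](Br)=[CH:1][CH2:3][CH2:2]1`. The step drawn here, read from left to right, is a Diels-Alder reaction. The diene `[CH2:3]=[CH:1][C:4](=[CH2:8])Br` is a chain of four carbon atoms, C3, C1, C4 and C8, with methylene ends at C3 and C8, one hydrogen on C1 and a bromine atom on the inner carbon C4. The dienophile `[CH2:2]=[CH:9]C(N)=O` has the double bond C2-C9: C2 is a methylene end, and C9 carries one hydrogen and the carbamoyl group. The shape at the saddle point is exo, with the carbamoyl group as the reference group, and s-cis: the carbonyl oxygen stands on the same side of its bond to C9 as the double bond C2-C9. Two bonds form, C3-C2 and C8-C9. C3-C1, C4-C8 and C2-C9 each drop to a single bond, and C1-C4 rises to a double bond. The product `NC(=O)[C@@H:9]1[CH2:2][CH2:3][CH:1]=[C:4](Br)[CH2:8]1` has a new ring of six carbon atoms, in which C9 is a stereocentre bearing the carbamoyl group and C4 bears the bromine on the ring's one double bond. In this class two molecules meet at the saddle point; its barriers here are measured from the separated molecules, at B3LYP-D3(BJ)/def2-SVP, on that level's own geometries and harmonic frequencies, each gas ideal at 1 atm, 298.15 K. From electronic to Gibbs free energy a barrier adds three changes: zero-point energy, thermal enthalpy, and entropy times minus the temperature. This step has an electronic barrier of 10.0 kcal/mol; in free energy it stands at 24.9 kcal/mol: a correction of +14.9 kcal/mol. Two molecules become one unit at the saddle point, so free motion turns into vibration: the entropy term alone comes to +13.8 kcal/mol. The class is counted over 3,917 steps: their median correction is +15.0 kcal/mol, and four in five of them fall between +14.2 kcal/mol and +15.8 kcal/mol; the step told here lies inside that range. With 15.0 kcal/mol added, the electronic barrier met the barrier in free energy within 0.8 kcal/mol in at least four of five counted steps; the same serves for a further step of the class. The rule's answer for this step is 25.0 kcal/mol, the calculated barrier 24.9 kcal/mol; they part by 0.1 kcal/mol: inside the margin.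

How often such an estimate holds was counted on some computed cases of the class; for further cases it may hold less often.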